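Trace the path of `CC[N+:9](=[CH2:7])[C-:3](C#N)[C:2](C(C)(C)C)=[O:8]>>CC[N:9]1[CH2:7][O:8][C:2](C(C)(C)C)=[C:3]1C#N` from the reactant end to the product end, and state how high the barrier stands and where the transition state lies.

In the reactant, C3 carries the formal negative charge, the cyano group and a bond to the carbonyl carbon C2. C2 carries the tert-butyl group and the doubly bonded oxygen O8. N9, next to C3, carries the formal positive charge, the ethyl group and a double bond to the methylene carbon C7. The chain of atoms runs C7, N9, C3, C2, O8, so a bond between its two ends closes a ring. The ring of the product as drawn has five members, with one nitrogen and one oxygen among them, and the product shows no formal charges. In that product, C7 stands between N9 and O8, C2 still carries the tert-butyl group, and C3 still carries the cyano group. The step drawn here, read from left to right, is a ring closure of an acyl azomethine ylide to a 4-oxazoline.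

The new bond is C7-O8. As drawn, N9-C7 drops to a single bond, C2-O8 drops to a single bond, and C3-C2 rises to a double bond.

The answer now goes along the path. What follows is electronic energy at B3LYP-D3(BJ)/def2-SVP in the gas phase, with each barrier counted from the minimum at the reactant end of the path, wherever nothing else is named. The bond orders are of Wiberg's kind, in the IAO basis. The bond to look at is C7-O8, which joins the methylene carbon to the oxygen of the carbonyl group: 2% into the stretch of the path in which the bonds change, the electronic energy at B3LYP-D3(BJ)/def2-SVP in the gas phase stands at 5.2 kcal/mol above the minimum at the reactant end of the path; C7-O8 is 2.41 Å long (bond order 0.14).

Where does the transition state lie? The transition state lies at 50% of the stretch of the path in which the bonds change. How high is the barrier? The calculation finds a 7.6 kcal/mol barrier at B3LYP-D3(BJ)/def2-SVP in the gas phase, in electronic energy, above the minimum at the reactant end of the path. Beside it stands a 5.8 kcal/mol barrier at ωB97M-V/def2-TZVP//B3LYP-D3(BJ)/def2-SVP in the gas phase, in electronic energy, above the minimum at the reactant end of the path.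

How far has the bond change come at that saddle point? Judged by how far the bond change has come at the transition state, 36% (under 40% early, over 60% late), the transition state is early; the per cent of the stretch says where it lies on the way, which is another measure. Along the path the bonds change in one stage. Where on the stretch does C7-O8 reach half of its change? C7-O8 reaches half of its change at 62% of the stretch of the path in which the bonds change.

Look once more at the bond from C7 to O8: 98% into the stretch of the path in which the bonds change, the electronic energy at B3LYP-D3(BJ)/def2-SVP in the gas phase stands at 1.5 kcal/mol below the minimum at the reactant end of the path; C7-O8 is 1.52 Å long (bond order 0.84). From the point at 98% of that stretch the energy has 2.1 kcal/mol yet to fall to the minimum at the product end of the path. The step has a reaction energy of -3.6 kcal/mol at B3LYP-D3(BJ)/def2-SVP in the gas phase, in electronic energy, between the minima at the two ends of the path.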